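Start with the groups that sit on and next to the reacting atoms in this drawing: `C1CO[B:2]([CH2:5][CH:3]=[CH2:1])O1.CC[CH:8]=[O:6]>>CC[C@H:8]([CH2:1][CH:3]=[CH2:5])[O:6][B:2]1OCCO1`. As drawn, from left to right, this step is an allylboration of an aldehyde.

The boron reagent `[CH2:1]=[CH:3][CH2:5][B:2]1OCCO1` has B2 inside a five-membered ring, where it is bonded to two ring oxygens, and those oxygens are linked by a pair of methylene groups. The third bond at B2 leaves the ring and goes to C5, a methylene carbon. C5 is bonded to C3, a carbon bearing one hydrogen, and C3 is joined by a double bond to C1, the terminal methylene carbon of the allyl chain. The aldehyde `CC[CH:8]=[O:6]` is propanal: C8 bears one hydrogen and an ethyl group, and is joined by a double bond to O6.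

As drawn, the two molecules share no bond. Two new bonds link them. C1-C8 forms between the terminal alkene carbon and the aldehyde carbon, and B2-O6 forms between boron and the aldehyde oxygen. C5-B2 breaks, which takes the boron off the allyl chain. Within that chain, C1-C3 drops to a single bond and C3-C5 rises to a double bond, and in the aldehyde O6-C8 drops to a single bond.

In the product `[CH2:5]=[CH:3][CH2:1][C@@H:8](CC)[O:6][B:2]1OCCO1`, C8 now bears O6, C1, the ethyl group and its hydrogen, and is a stereocentre as drawn. B2 keeps its five-membered ring and bears O6 in place of C5, and C5 is now the terminal methylene carbon of the alkene.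

Gas phase, electronic energies, barriers from the separated molecules; the geometries come from B3LYP-D3(BJ)/def2-SVP. This step's numbers are for its boat transition state. Between B3LYP-D3(BJ)/def2-SVP and B3LYP-D3(BJ)/def2-TZVP this step's barrier moves by +5.5 kcal/mol: from 6.6 kcal/mol to 12.1 kcal/mol. For that change the class's median is +6.8 kcal/mol over 70 steps computed alike; eight of ten lie between +5.6 kcal/mol and +8.1 kcal/mol; this step lies under the lower end of that span. Add the class's median to a barrier at B3LYP-D3(BJ)/def2-SVP: in eight of ten or more of these steps the sum lay within 1.3 kcal/mol of the barrier at B3LYP-D3(BJ)/def2-TZVP; on a next step of the class allow for as much. This step's own sum, 13.4 kcal/mol, misses its barrier at B3LYP-D3(BJ)/def2-TZVP by 1.3 kcal/mol: within the allowance; the allowance is the longer of the span's two sides, so a step beyond the span's nearer end can still lie within the allowance; with nothing added the two barriers lie 5.5 kcal/mol apart; this step is one of the 70 steps counted.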